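`CC(=O)[C@:2](C)([CH3:3])[Se@:4](C)=[O:5]>>CC(=O)[C:2](C)=[CH2:3].C[Se:4][OH:5]`

`C[Se@@:4](=[O:5])[C@@:2](C)(C=O)[CH3:3]>>C[Se:4][OH:5].C[C:2](C=O)=[CH2:3]`

The two reactions drawn here belong to one class: read from left to right, each is a selenoxide syn elimination.

The single change between the two structures lies on C2, itself a reacting atom, which bears an acetyl group in the acetyl member and a formyl group in the formyl member. No bond of that group forms or breaks. Each reactant is a selenoxide: Se4 carries a methyl group and the oxygen O5 and is bonded to C2, and C2 also bears two methyl groups, one of which is C3 with its hydrogen H3. In both reactions H3-O5 forms, while H3-C3 and C2-Se4 break; C3-C2 rises to a double bond and Se4-O5 drops to a single bond. The reacting atoms form a ring of five atoms at the transition state. Both members give the same selenium compound, with a methyl group on Se4 and a hydroxyl group made up of O5 and the former H3; the other product is an enone in the acetyl member and an enal in the formyl member.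

The geometries come from B3LYP-D3(BJ)/def2-SVP for both levels; a barrier means, for both members, the height above the reactant at its lowest located minimum; which barrier is the lower is said only for gaps over 1.0 kcal/mol; all barriers here are electronic energies in the gas phase.

The acetyl member's barrier stands at 15.8 kcal/mol and the formyl member's at 13.3 kcal/mol at B3LYP-D3(BJ)/def2-SVP; between the two lies a gap of 2.5 kcal/mol, the formyl member being the lower.

At B3LYP-D3(BJ)/def2-TZVP one finds a barrier of 18.1 kcal/mol for the acetyl member and of 15.5 kcal/mol for the formyl member; the gap is 2.6 kcal/mol, and the lower barrier is the formyl member's.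

With the change of level the acetyl member's barrier moves by +2.3 kcal/mol and the formyl member's by +2.2 kcal/mol; with its sign, as the formyl member's barrier less the acetyl member's, the gap reads -2.5 kcal/mol and then -2.6 kcal/mol: a move of 0.1 kcal/mol.

With 62 pairs of 64 reactions of this class counted, a single barrier moves by a median of 2.5 kcal/mol, the gap of a pair by a median of 0.5 kcal/mol, signs left aside; eight of ten gaps keep within 1.0 kcal/mol; the order that is called at B3LYP-D3(BJ)/def2-SVP, in 48 pairs, stands at B3LYP-D3(BJ)/def2-TZVP in 43, is turned round in none and is too close to call in 5; this pair is one of those counted.

Should a further pair of this class come up, the gap at B3LYP-D3(BJ)/def2-SVP carries over to B3LYP-D3(BJ)/def2-TZVP as it is, within 1.0 kcal/mol in eight cases of ten; a single barrier is another matter: its median move, 2.5 kcal/mol, is at least twice the gap's, 0.5 kcal/mol; how true either level is lies outside these numbers.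

With 0.1 kcal/mol, the move of this pair's gap lies within the 1.0 kcal/mol that eight of ten keep; the order of the two holds, with the formyl member the lower at B3LYP-D3(BJ)/def2-SVP as at B3LYP-D3(BJ)/def2-TZVP.

How often such an estimate holds was counted on some computed cases of the class; for further cases it may hold less often.

The barriers are better taken from ωB97M-V/def2-TZVP, which on the same geometries gives 24.6 kcal/mol for the acetyl member and 22.6 kcal/mol for the formyl member.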